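What can be read off the structures before any energy is trusted? The drawing is `C/[N+:3]([O-:1])=[CH:7]/c1ccc(Cl)cc1.C1CC1[C:6]#[CH:2]>>C[N:3]1[O:1][C:6](C2CC2)=[CH:2][C@H:7]1c1ccc(Cl)cc1`. In the left-hand molecule, N3 bears a methyl group and a formal positive charge, and O1 bears a formal negative charge. C7 carries one hydrogen and a chlorophenyl ring. In the second molecule, C6 carries a cyclopropyl ring and C2 carries one hydrogen.

Which bonds have to change? C7-C2 forms and O1-C6 forms, and these two new bonds close a ring of five atoms in the product: N3, O1, C6, C2 and C7. C7-N3 drops to a single bond. C2-C6, drawn triple on the left, stands double on the right.

As drawn, from left to right, this step is a 1,3-dipolar cycloaddition of a nitrone to an alkyne.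

What does any energy for this step rest on? The saddle point and the minima on both sides were optimised at B3LYP-D3(BJ)/def2-SVP in the gas phase, and at the saddle point the reacting atoms form a ring of five atoms. Every other level here is a single point on those geometries. Two questions stay open. How far does the barrier depend on the level named? And what does each level say of the energy between the two sides?

Every figure needs its zero stated. Unless something else is named, barriers are counted from the separated molecules and given in electronic energy, in the gas phase, at B3LYP-D3(BJ)/def2-SVP.

A sceptic asks for the shifts before accepting any single barrier. What happens on leaving the geometry's own level for the first of the two others? In electronic energy in the gas phase, the change from B3LYP-D3(BJ)/def2-SVP to B3LYP/6-31G(d)//B3LYP-D3(BJ)/def2-SVP raises the barrier, counted from the separated molecules, by 7.5 kcal/mol. And on going to the second of them? In electronic energy in the gas phase, the change from B3LYP-D3(BJ)/def2-SVP to B3LYP-D3(BJ)/def2-TZVP//B3LYP-D3(BJ)/def2-SVP raises the barrier, counted from the separated molecules, by 4.8 kcal/mol.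

With both shifts in hand, what are the barriers themselves? On the geometries optimised at B3LYP-D3(BJ)/def2-SVP, the saddle point's and those of the minima on both sides, the barrier in electronic energy above the separated molecules in the gas phase comes to 11.2 kcal/mol at B3LYP-D3(BJ)/def2-SVP, 18.7 kcal/mol at B3LYP/6-31G(d) and 16.0 kcal/mol at B3LYP-D3(BJ)/def2-TZVP.

That leaves the second question, on the two ends of the path. Asked of the geometry's own level, the calculation returns a reaction energy that comes to -44.4 kcal/mol between the separate, relaxed molecules of the two sides, in electronic energy at B3LYP-D3(BJ)/def2-SVP in the gas phase. Next comes a reaction energy that comes to -38.0 kcal/mol between the separate, relaxed molecules of the two sides, in electronic energy at B3LYP/6-31G(d)//B3LYP-D3(BJ)/def2-SVP in the gas phase. Last comes a reaction energy that comes to -36.8 kcal/mol between the separate, relaxed molecules of the two sides, in electronic energy at B3LYP-D3(BJ)/def2-TZVP//B3LYP-D3(BJ)/def2-SVP in the gas phase.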